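`c1cc([C:8](c2ccncc2)=[O+:9][O-:2])ccn1.C[OH:7]`

Three bonds are at issue, with C8-O7 and O2-H7 to be made and O7-H7 to be broken, in the reaction `c1cc([C:8](c2ccncc2)=[O+:9][O-:2])ccn1.C[OH:7]>>C[O:7][C:8](c1ccncc1)(c1ccncc1)[O:9][OH:2]`. As drawn, from left to right, this step is an addition of the O-H bond of a single water or alcohol molecule across a carbonyl oxide, computed in the gas phase. The left side holds two molecules. The carbonyl oxide `[O-:2][O+:9]=[C:8](c1ccncc1)c1ccncc1` is built around C8, which has three bonded neighbours: O9 and one carbon from each of two pyridine rings. Each ring has six atoms, one of them nitrogen, and is attached through the carbon para to that nitrogen. C8 is doubly bonded to O9, which carries a formal positive charge. O9 is singly bonded to the terminal oxygen O2, which carries a formal negative charge. The second molecule is methanol, `C[OH:7]`, in which O7 is bonded to a methyl group and to H7. The right side holds a single molecule, `C[O:7][C:8]([O:9][OH:2])(c1ccncc1)c1ccncc1`, and every atom of the two reactants appears in it. The C8-O7 bond is the new link between the two reactants, and O7 stands on C8 as a methoxy group. H7 passes from O7 to O2: the O7-H7 bond is lost, and the O2-H7 bond is new. C8-O9 drops to a single bond. C8 now has four bonded neighbours, namely O7, O9 and the two ring carbons. O2 is part of a hydroperoxy group, attached to C8 through O9. The product carries no formal charges at O9 or O2. Each reaction energy is taken between the separate, relaxed molecules of the two sides; all energies are electronic energies in the gas phase; one set of geometries, optimised at B3LYP-D3(BJ)/def2-SVP, serves both levels. This step's reaction energy is -37.8 kcal/mol at B3LYP/def2-SVP and -43.9 kcal/mol at B3LYP-D3(BJ)/def2-SVP, a shift of -6.1 kcal/mol. Among the 95 steps counted for this class, the median shift is -4.5 kcal/mol and eight of ten fall between -6.9 kcal/mol and -2.8 kcal/mol; among those counted, this step lies inside that span. As to a further step of the class, the estimate of the reaction energy at B3LYP-D3(BJ)/def2-SVP is the value at B3LYP/def2-SVP less 4.5 kcal/mol, usually to within 2.4 kcal/mol (how far the span above reaches from its median); the margin tells how well the one level can stand in for the other in this class, not how accurate either is. For this step the rule yields -37.8 kcal/mol less 4.5 kcal/mol, that is -42.3 kcal/mol; at B3LYP-D3(BJ)/def2-SVP the calculation gives -43.9 kcal/mol, 1.6 kcal/mol away, inside the margin.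

How often such an estimate holds was counted on some computed cases of the class; for further cases it may hold less often.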